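`COc1ccccc1-[n:9]1[n:8][n:6][c:1](C)[n:3]1`

A methyl group sits on C1 and a benzene ring sits on N9 in the step `COc1ccccc1-[n:9]1[n:8][n:6][c:1](C)[n:3]1>>COc1ccccc1[N-:9][N+:3]#[C:1]C.[N:8]#[N:6]`. The step drawn here, read from left to right, is a loss of dinitrogen from a 2-substituted tetrazole to a nitrile imine. The reactant `COc1ccccc1-[n:9]1[n:8][n:6][c:1](C)[n:3]1` is a tetrazole, and its ring has five atoms, four of them nitrogen. The benzene ring carries a methoxy group in the ortho position, on the carbon adjacent to the one bonded to N9. Within the tetrazole, C1 is the only carbon and is bonded to N3 and N6, while N9 is bonded to N3 and N8. N8 and N6 are bonded to each other and carry no substituent. Two bonds break, C1-N6 and N9-N8, and the ring opens. No new bond joins atoms that were apart in the reactant. One product is dinitrogen `[N:8]#[N:6]`, made up of N8 and N6, with N8-N6 drawn as a triple bond. The other product is the open-chain nitrile imine `COc1ccccc1[N-:9][N+:3]#[C:1]C`, whose chain runs from N9 through N3 to C1. N9 bears the aryl group and a formal negative charge, and N3 bears a formal positive charge. C1-N3 is drawn as a triple bond, and C1 bears the methyl group. All energies are electronic energies in the gas phase; by reaction energy is meant the difference between the separate, relaxed molecules of the two sides; the two levels differ in how the energy is computed, not in the structures: the geometries are those of B3LYP-D3(BJ)/def2-SVP. For this step the calculation gives a reaction energy of 17.5 kcal/mol at M06-2X/def2-TZVP and of 22.4 kcal/mol at ωB97M-V/def2-TZVP; the shift is +4.9 kcal/mol. In this class, with 274 steps counted, the shift has its median at +3.6 kcal/mol; +3.0 kcal/mol to +5.4 kcal/mol holds eight of ten; this step, one of those counted, lies inside that span. As to a further step of the class, add 3.6 kcal/mol to the value at M06-2X/def2-TZVP, and the result estimates that step's reaction energy at ωB97M-V/def2-TZVP, give or take 1.8 kcal/mol, as far as that span reaches from the median; it is the shift's spread that the margin measures: how near either level comes to the true value is another matter. Applied to this step, the rule turns 17.5 kcal/mol into 21.1 kcal/mol (plus 3.6 kcal/mol), against 22.4 kcal/mol at ωB97M-V/def2-TZVP; the difference, 1.3 kcal/mol, is inside the margin.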